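`COC(=O)CC[C@@:4]1([O:7]C)[N:3]=[N:6]1`

For later me: look at what surrounds the reacting carbon. C4 carries no hydrogen. Its four bonds go to N3, to N6, to the methoxy oxygen O7 and to a methylene carbon. Two methylene groups stand between C4 and the carbonyl carbon of a methyl ester. The molecule therefore holds two oxygens that each carry a methyl group: O7 on C4, and the single-bonded ester oxygen at the far end of the chain. Only O7 has a label.

The step, read from left to right: `COC(=O)CC[C@@:4]1([O:7]C)[N:3]=[N:6]1>>COC(=O)CC[C:4][O:7]C.[N:3]#[N:6]`.

The step drawn here, read from left to right, is a loss of dinitrogen from a diazirine to a carbene.

The reactant has a three-membered ring of one carbon and two nitrogens, with a double bond between the two nitrogens. N3 and N6 have no substituents: each is bonded to C4 and to the other nitrogen. No formal charge is drawn on either side of the reaction. Two bonds break, C4-N3 and C4-N6, so the ring opens at both of its carbon-nitrogen bonds and one molecule becomes two. N3-N6, drawn as a double bond in the ring, rises to a triple bond in the departing dinitrogen `N#N`. C4-O7 is drawn as a single bond on both sides, and O7 keeps its methyl group. The ester group and both methylene groups are drawn unchanged on the right. What is new in the carbene `C[O:7][C:4]CCC(=O)OC` is at C4, which now bears two groups, O7 and the methylene carbon of the chain.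

Counted from the reactant at its lowest located minimum: electronic energies, gas phase, geometries from B3LYP-D3(BJ)/def2-SVP throughout.

From M06-2X/def2-TZVP to ωB97M-V/def2-TZVP this step's barrier goes from 31.0 kcal/mol to 28.6 kcal/mol: by -2.4 kcal/mol.

The 56 steps of its class computed alike show -2.1 kcal/mol in the median for that change, eight of ten between -2.4 kcal/mol and -1.8 kcal/mol: this step lies at the lower edge of that span.

The barrier at M06-2X/def2-TZVP with the class's median added came within 0.3 kcal/mol of the barrier at ωB97M-V/def2-TZVP in eight of ten or more of these steps: allow for as much on a next step of the class.

On this step itself 31.0 kcal/mol with the median added gives 28.9 kcal/mol, 0.3 kcal/mol from the 28.6 kcal/mol at ωB97M-V/def2-TZVP: within that allowance; taken as it is, the barrier at M06-2X/def2-TZVP misses that at ωB97M-V/def2-TZVP by 2.4 kcal/mol; this step is itself among the 56 steps counted.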